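`CC[C:9](CC)=[N+:1](C)[BH3-:6]>>CC[CH:9](CC)[N:1](C)[BH2:6]`

`C[N+:1]([BH3-:6])=[C:9](C1OCCO1)C1OCCO1>>C[N:1]([BH2:6])[CH:9](C1OCCO1)C1OCCO1`

Read from left to right, both reactions drawn here are of one class: each is a hydride shift from boron to carbon in the Lewis adduct of a borane and an imine.

One thing separates these two structures: the pair of groups on the imine carbon C9. In the ethyl member, C9 carries two ethyl groups; in the 1,3-dioxolan-2-yl member, it carries two 1,3-dioxolan-2-yl groups. Each of those groups is a five-membered ring of three carbons and two oxygens, attached through the carbon between the two oxygens. The rest of the starting molecule is common to both members. C9 is double-bonded to N1, and N1 bears a formal plus charge, a methyl group and the boron B6. B6 bears a formal minus charge and three hydrogens, one of them H6. The bond changes as drawn are the same in both members: H6-C9 forms and B6-H6 breaks. C9-N1 drops to a single bond in the same step. The changed groups sit directly on C9, an atom that gains a bond, and no bond within them is drawn as changing. Each product is a neutral molecule with no formal charges. Its C9 holds the former H6, N1 and the two unchanged groups by single bonds. Its N1 keeps the methyl group and B6, and its B6 has two hydrogens left.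

The energies in both media rest on the geometries optimised in the gas phase; the two barriers have one kind of zero: the reactant at its lowest located minimum; all barriers here are electronic energies from one level, B3LYP-D3(BJ)/def2-SVP; which barrier is the lower is said only for gaps over 1.0 kcal/mol. The ethyl member's barrier stands at 27.7 kcal/mol and the 1,3-dioxolan-2-yl member's at 24.9 kcal/mol in the gas phase; between the two lies a gap of 2.8 kcal/mol, the 1,3-dioxolan-2-yl member being the lower. The ethyl member comes to a barrier of 30.8 kcal/mol in a conductor-like polarizable continuum model of acetonitrile, the 1,3-dioxolan-2-yl member to one of 27.9 kcal/mol: the 1,3-dioxolan-2-yl member has the lower one, by 2.9 kcal/mol. From the gas phase to the conductor-like model of acetonitrile the ethyl member's barrier moves by +3.1 kcal/mol and the 1,3-dioxolan-2-yl member's by +3.0 kcal/mol; taken as the 1,3-dioxolan-2-yl member's barrier less the ethyl member's, the gap is -2.8 kcal/mol in the gas phase and -2.9 kcal/mol in the conductor-like model of acetonitrile, a move of 0.1 kcal/mol. Over 115 counted pairs, made of 80 reactions of this class, the median size of a barrier's move is 2.7 kcal/mol, that of a gap's move 0.5 kcal/mol; 1.0 kcal/mol or less holds for eight of ten gaps; counted over the 75 pairs whose gap is called in the gas phase: the same order in the conductor-like model of acetonitrile in 65, the other order in none, too close to call in 10; this pair is one of those counted. If a further pair of this class is in question, the gap in the conductor-like model of acetonitrile is estimated as the gap in the gas phase, plus or minus 1.0 kcal/mol in eight cases of ten; a barrier by itself moves by 2.7 kcal/mol in the median, at least twice as far as a gap (0.5 kcal/mol); none of these numbers says how accurate the continuum model is. With 0.1 kcal/mol, the move of this pair's gap lies within the 1.0 kcal/mol that eight of ten keep; the pair's order holds: the 1,3-dioxolan-2-yl member has the lower barrier in the gas phase and in the conductor-like model of acetonitrile.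

How often such an estimate holds was counted on some computed cases of the class; for further cases it may hold less often.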